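Start with the groups on the reacting atoms in `C/[N+:8]([O-:6])=[CH:1]/c1cccs1.C[C:4](CC#N)=[CH2:5]>>C[N:8]1[O:6][C@@:4](C)(CC#N)[CH2:5][C@H:1]1c1cccs1`. C1 carries a thiophene ring and one hydrogen, and it is double-bonded to N8. N8 carries a methyl group and O6, and it holds the positive charge while O6 holds the negative one. C4 carries a methyl group and a cyanomethyl group, and it is double-bonded to C5, a methylene end.

What kind of step joins these two molecules? As drawn, from left to right, this step is a 1,3-dipolar cycloaddition of a nitrone to an alkene. C1-C5 forms and O6-C4 forms. C1-N8 drops to a single bond, and C5-C4 drops to a single bond. The product `CN1O[C@@](C)(CC#N)C[C@H]1c1cccs1` holds a five-membered ring. The transition state on this path has the endo shape.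

What should the climb cost? The forecaster reasoned that conjugation between the thiophene ring and the dipole would steady the nitrone and raise the barrier. It thought that the cyanomethyl group would act on the alkene only weakly through its one saturated carbon. The two groups on C4 should hinder the approach and push the barrier upward.

What should the step release? The forecaster judged that trading two pi bonds for two sigma bonds would release energy, and that lost conjugation with the thiophene ring and the new ring itself would give some back.

How high is the barrier, then? What follows is electronic energy at ωB97M-V/def2-TZVP on geometries from B3LYP-D3(BJ)/def2-SVP in the gas phase wherever nothing else is named, with each barrier counted from the complex of the two partners. The saddle point stands at a barrier in electronic energy above the complex of the two partners at ωB97M-V/def2-TZVP//B3LYP-D3(BJ)/def2-SVP in the gas phase that comes to 23.7 kcal/mol. The blind forecast of 17.0 kcal/mol for the barrier in electronic energy above the complex of the two partners at ωB97M-V/def2-TZVP//B3LYP-D3(BJ)/def2-SVP in the gas phase came out 6.7 kcal/mol too low.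

Does that height depend on the kind of energy? Adding zero-point energy brings a barrier in electronic energy with zero-point energy above the complex of the two partners at ωB97M-V/def2-TZVP//B3LYP-D3(BJ)/def2-SVP in the gas phase that comes to 24.1 kcal/mol. The enthalpy of activation is the enthalpy of the transition state minus that of the starting point, which adds the zero-point and thermal terms to the electronic energy. Here the calculation arrives at a barrier in enthalpy above the complex of the two partners at ωB97M-V/def2-TZVP//B3LYP-D3(BJ)/def2-SVP in the gas phase that comes to 22.9 kcal/mol. Free energy then brings a barrier in free energy (harmonic, 1 atm) above the complex of the two partners at ωB97M-V/def2-TZVP//B3LYP-D3(BJ)/def2-SVP in the gas phase that comes to 27.5 kcal/mol. Treating the low modes separately yields a barrier in free energy (low modes after Grimme, 1 atm) above the complex of the two partners at ωB97M-V/def2-TZVP//B3LYP-D3(BJ)/def2-SVP in the gas phase that comes to 25.9 kcal/mol. The change of standard state comes next, with a barrier in free energy (harmonic, 1 M) above the complex of the two partners at ωB97M-V/def2-TZVP//B3LYP-D3(BJ)/def2-SVP in the gas phase that comes to 27.5 kcal/mol. Its counterpart for the low modes is a barrier in free energy (low modes after Grimme, 1 M) above the complex of the two partners at ωB97M-V/def2-TZVP//B3LYP-D3(BJ)/def2-SVP in the gas phase that comes to 25.9 kcal/mol.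

What do other levels make of the same geometries? With the saddle point and the minima on both sides kept as optimised at B3LYP-D3(BJ)/def2-SVP, the barrier in electronic energy above the complex of the two partners in the gas phase comes to 21.6 kcal/mol at B3LYP-D3(BJ)/def2-SVP, 21.3 kcal/mol at M06-2X/6-31G(d), 24.6 kcal/mol at ωB97X-D/6-311+G(d,p), 26.4 kcal/mol at ωB97X-D/def2-TZVP and 23.7 kcal/mol at ωB97M-V/def2-TZVP. Taking them one at a time, set against B3LYP-D3(BJ)/def2-SVP, M06-2X/6-31G(d)//B3LYP-D3(BJ)/def2-SVP moves the barrier, counted from the complex of the two partners, by 0.3 kcal/mol, which counts as about the same, both in electronic energy in the gas phase. Next, set against B3LYP-D3(BJ)/def2-SVP, ωB97X-D/6-311+G(d,p)//B3LYP-D3(BJ)/def2-SVP raises the barrier, counted from the complex of the two partners, by 3.0 kcal/mol, both in electronic energy in the gas phase. Then, set against B3LYP-D3(BJ)/def2-SVP, ωB97X-D/def2-TZVP//B3LYP-D3(BJ)/def2-SVP raises the barrier, counted from the complex of the two partners, by 4.8 kcal/mol, both in electronic energy in the gas phase.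

What does a surrounding solvent do? For one solvent, going from the gas phase to a conductor-like polarizable continuum model of acetonitrile at B3LYP-D3(BJ)/def2-SVP, in electronic energy, raises the barrier, counted from the complex of the two partners, by 1.7 kcal/mol, while going from the gas phase to the SMD (solvation model based on density) continuum model of acetonitrile at B3LYP-D3(BJ)/def2-SVP, in electronic energy, raises the barrier, counted from the complex of the two partners, by 1.5 kcal/mol. For the other, going from the gas phase to a conductor-like polarizable continuum model of toluene at B3LYP-D3(BJ)/def2-SVP, in electronic energy, moves the barrier, counted from the complex of the two partners, by 0.9 kcal/mol, which counts as about the same, while going from the gas phase to the SMD (solvation model based on density) continuum model of toluene at B3LYP-D3(BJ)/def2-SVP, in electronic energy, moves the barrier, counted from the complex of the two partners, by 0.9 kcal/mol, which counts as about the same.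

Where does the step lead? The path shows a reaction energy of -14.6 kcal/mol in electronic energy between the minima at the two ends of the path at B3LYP-D3(BJ)/def2-SVP in the gas phase. The step ends with a reaction energy of -23.9 kcal/mol in electronic energy between the minima at the two ends of the path at ωB97M-V/def2-TZVP//B3LYP-D3(BJ)/def2-SVP in the gas phase. The blind forecast of -27.0 kcal/mol for the reaction energy in electronic energy between the minima at the two ends of the path at ωB97M-V/def2-TZVP//B3LYP-D3(BJ)/def2-SVP in the gas phase came out 3.1 kcal/mol too low.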